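Notes to self on one sigmatropic step, `CC(=O)O/[CH:2]=[CH:4]\[O:1][CH2:9][CH:5]=[CH2:6]>>CC(=O)O[C@@H:2]([CH2:6][CH:5]=[CH2:9])[CH:4]=[O:1]`. Start with what the drawing shows. C2 carries the oxygen of an acetate ester and is double-bonded to C4. C4 carries the ether oxygen O1, and O1 is tied to the methylene C9 of an allyl group that continues through C5 to the terminal methylene C6. In the product C2 is joined to C6, and C4 with O1 has become an aldehyde. C2-C6 forms and O1-C9 breaks. C4-O1 rises to a double bond and so does C9-C5, while C2-C4 drops to a single bond and C5-C6 drops to a single bond. The reacting atoms form a ring of six atoms at the saddle point, in the boat shape.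

What would one guess without numbers? The forecaster reasoned that the ester oxygen on C2 acts as a donor at the end where the new bond forms, and that this should bring the barrier down somewhat against the unsubstituted shift. It reasoned that the boat shape should then push the barrier back up through eclipsing along the forming and breaking bonds. For the energy of reaction the forecaster expected a clear release, since it thought a strong carbonyl would replace a carbon-carbon double bond and a carbon-carbon single bond would replace a weaker carbon-oxygen one.

Convention for everything below: energies are given in electronic energy at ωB97M-V/def2-TZVP//B3LYP-D3(BJ)/def2-SVP in the gas phase, unless something else is named, and a barrier is counted from the reactant at its lowest located minimum. The saddle point then stands at a barrier of 33.9 kcal/mol in electronic energy above the reactant at its lowest located minimum at ωB97M-V/def2-TZVP//B3LYP-D3(BJ)/def2-SVP in the gas phase. On the height: the blind forecast of 30.0 kcal/mol for the barrier in electronic energy above the reactant at its lowest located minimum at ωB97M-V/def2-TZVP//B3LYP-D3(BJ)/def2-SVP in the gas phase came out 3.9 kcal/mol too low. The blind forecast of -20.0 kcal/mol for the reaction energy in electronic energy between the separate, relaxed molecules of the two sides at ωB97M-V/def2-TZVP//B3LYP-D3(BJ)/def2-SVP in the gas phase came out 2.4 kcal/mol too high.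

Now the kinds of energy, one after another. With vibrations at their ground level included I get a barrier of 32.2 kcal/mol in electronic energy with zero-point energy above the reactant at its lowest located minimum at ωB97M-V/def2-TZVP//B3LYP-D3(BJ)/def2-SVP in the gas phase. The enthalpy of activation is the difference in enthalpy between saddle point and reactant, meaning electronic energy plus zero-point and thermal terms. Here it is a barrier of 31.8 kcal/mol in enthalpy above the reactant at its lowest located minimum at ωB97M-V/def2-TZVP//B3LYP-D3(BJ)/def2-SVP in the gas phase. Next comes a barrier of 33.4 kcal/mol in free energy (harmonic, 1 atm) above the reactant at its lowest located minimum at ωB97M-V/def2-TZVP//B3LYP-D3(BJ)/def2-SVP in the gas phase. Treating the soft vibrations differently yields a barrier of 33.0 kcal/mol in free energy (low modes after Grimme, 1 atm) above the reactant at its lowest located minimum at ωB97M-V/def2-TZVP//B3LYP-D3(BJ)/def2-SVP in the gas phase, and the other standard state leaves a barrier of 33.0 kcal/mol in free energy (low modes after Grimme, 1 M) above the reactant at its lowest located minimum at ωB97M-V/def2-TZVP//B3LYP-D3(BJ)/def2-SVP in the gas phase.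

Same geometries, other levels: the barrier in electronic energy above the reactant at its lowest located minimum in the gas phase, always with the saddle point and the minima on both sides as optimised at B3LYP-D3(BJ)/def2-SVP, comes to 28.7 kcal/mol at B3LYP-D3(BJ)/def2-SVP, 34.3 kcal/mol at M06-2X/6-311+G(d,p), 35.6 kcal/mol at M06-2X/6-31G(d), 30.0 kcal/mol at PBE0-D3(BJ)/def2-TZVP and 33.9 kcal/mol at ωB97M-V/def2-TZVP. Against the geometry's own level, in electronic energy in the gas phase, the change from B3LYP-D3(BJ)/def2-SVP to M06-2X/6-311+G(d,p)//B3LYP-D3(BJ)/def2-SVP raises the barrier, counted from the reactant at its lowest located minimum, by 5.6 kcal/mol. Likewise, in electronic energy in the gas phase, the change from B3LYP-D3(BJ)/def2-SVP to PBE0-D3(BJ)/def2-TZVP//B3LYP-D3(BJ)/def2-SVP raises the barrier, counted from the reactant at its lowest located minimum, by 1.2 kcal/mol.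

Solvent models at the end. For acetonitrile, going from the gas phase to the SMD (solvation model based on density) continuum model of acetonitrile at B3LYP-D3(BJ)/def2-SVP, in electronic energy, lowers the barrier, counted from the reactant at its lowest located minimum, by 1.8 kcal/mol. For toluene, going from the gas phase to the SMD (solvation model based on density) continuum model of toluene at B3LYP-D3(BJ)/def2-SVP, in electronic energy, lowers the barrier, counted from the reactant at its lowest located minimum, by 1.2 kcal/mol.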